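`C[C@@:5]12CC[C@@H:2]([N:9]=[N:4]1)[N:7]=[N:8]2>>C[C:5]1=[N:4][N:9]=[CH:2]CC1.[N:7]#[N:8]`

`C[C@@:5]12[C@H](C(=O)C(F)(F)F)C[C@@H:2]([N:9]=[N:4]1)[N:7]=[N:8]2>>C[C:5]1=[N:4][N:9]=[CH:2]C[C@H]1C(=O)C(F)(F)F.[N:7]#[N:8]`

Taken from left to right as drawn, each of the two reactions is a retro-Diels-Alder loss of dinitrogen from the bridged adduct of an azine and an alkene or allene.

Same in both: the left-hand side of the hydrogen member and of the trifluoroacetyl member is one bridged bicycle, with C5 and C2 as bridgeheads and three two-atom bridges between them: N4 and N9, N8 and N7, and two ring carbons. C5 carries a methyl group. The right-hand side of each member is two molecules: a six-membered ring made of C5, N4, N9, C2 and the two ring carbons, plus dinitrogen made of N7 and N8.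

The bond changes are identical for both members. C5-N8 breaks and N7-C2 breaks. C5-N4 rises to a double bond. C2-N9 rises to a double bond. N9-N4 drops to a single bond. N8-N7 is a double bond on the left-hand side and a triple bond on the right-hand side.

Now the one changed group. In the hydrogen member, the ring carbon bonded to C5 carries two hydrogens. In the trifluoroacetyl member, that carbon carries one hydrogen and a trifluoroacetyl group, attached through its carbonyl carbon. The group stands on this same unlabelled carbon on both sides, next to C5 and not on an atom whose bonds change. One methylene carbon separates that ring carbon from C2.

The four numbers rest on the structures optimised at B3LYP-D3(BJ)/def2-SVP; reaction energies are ranked with their signs, the more negative being the lower, and not ranked at 1.0 kcal/mol or less apart; what is compared throughout is the electronic reaction energy in the gas phase; right-hand side less left-hand side, taken between the separate, relaxed molecules of the two sides: that is either member's reaction energy.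

At B3LYP-D3(BJ)/def2-SVP, -32.3 kcal/mol is computed as the reaction energy of the hydrogen member, -34.8 kcal/mol as that of the trifluoroacetyl member, so that the trifluoroacetyl member lies 2.5 kcal/mol lower.

The hydrogen member's reaction energy at ωB97M-V/def2-TZVP amounts to -35.4 kcal/mol, the trifluoroacetyl member's to -37.9 kcal/mol, so that the trifluoroacetyl member lies 2.5 kcal/mol lower.

The trifluoroacetyl member's reaction energy less the hydrogen member's equals the energy of an exchange on paper, in which the trifluoroacetyl member's reaction runs forwards and the hydrogen member's backwards.

Putting ωB97M-V/def2-TZVP in place of B3LYP-D3(BJ)/def2-SVP shifts the hydrogen member's reaction energy by -3.1 kcal/mol and the trifluoroacetyl member's by -3.1 kcal/mol: the difference stays at -2.5 kcal/mol, the same to the tenth.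

For this class the count runs over 416 pairs, which draw on 385 reactions: the median sizes are 3.1 kcal/mol for the shift of a reaction energy and 0.2 kcal/mol for the change of a difference; in eight pairs out of ten the change stays at 0.5 kcal/mol or less; for the 191 pairs that can be ranked at B3LYP-D3(BJ)/def2-SVP, the ranking at ωB97M-V/def2-TZVP is the same in 168, reversed in none and too close to call in 23; the pairs counted for the class include this pair.

Looking ahead to the next pair of this class, carry the difference at B3LYP-D3(BJ)/def2-SVP over unchanged; eight times out of ten the difference at ωB97M-V/def2-TZVP lies within 0.5 kcal/mol of that; in 168 of the 191 ranked pairs the lower member stays the same; one reaction energy alone shifts by 3.1 kcal/mol in the median, at least double the 0.2 kcal/mol of a difference; the accuracy of either level is not what these counts test.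

In this pair the difference is the same to the tenth at both settings, within the rule's 0.5 kcal/mol; the trifluoroacetyl member stays the lower member, at B3LYP-D3(BJ)/def2-SVP and at ωB97M-V/def2-TZVP.

How often such an estimate holds was counted on some computed cases of the class; for further cases it may hold less often.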